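The bonds to be made in `Fc1ccc([N:2]=[N+:5]=[N-:6])cc1.Br[C:1]#[CH:9]>>Fc1ccc(-[n:2]2[n:5][n:6][c:1](Br)[cH:9]2)cc1` are N2-C9 and N6-C1. As drawn, from left to right, this step is a 1,3-dipolar cycloaddition of an azide to an alkyne. One reactant is an aryl azide: a para-fluorophenyl ring carries a chain of three nitrogen atoms through N2, with the formal positive charge on the central N5 and the formal negative charge on the terminal N6. The other reactant is bromoacetylene, an alkyne with a triple bond between C1 and C9; C1 carries the bromine atom and C9 carries a hydrogen atom. The new bond N2-C9 joins the aryl-bearing nitrogen to the hydrogen-bearing carbon, and the new bond N6-C1 joins the terminal nitrogen to the bromine-bearing carbon. No bond breaks as drawn. The product is a triazole, a five-membered ring of three nitrogen atoms and two carbon atoms, and the formal charges of N5 and N6 are gone from it. C9-C1, a triple bond in the alkyne, is a ring bond in the triazole, and N5-N6, drawn double in the azide, is a ring bond there too. The barriers told here are electronic energies, all at B3LYP-D3(BJ)/def2-SVP; a solvent model enters by single points alone, on the geometries optimised in the gas phase; every barrier is taken from the separated molecules. This step's barrier stands at 16.5 kcal/mol in a conductor-like polarizable continuum model of acetonitrile and at 14.9 kcal/mol in the SMD (solvation model based on density) continuum model of acetonitrile, and the shift is -1.6 kcal/mol. Among the steps counted for the class, 465 in all, the median shift of the barrier is -1.1 kcal/mol; eight of ten lie between -1.3 kcal/mol and -0.8 kcal/mol; this step is one of the counted; it lies below that span. Should a further step of the class come up, to get the barrier in the SMD model of acetonitrile, take 1.1 kcal/mol off the one in the conductor-like model of acetonitrile; the margin on that is 0.3 kcal/mol (so far does the span reach from its median); that margin is on the change of model alone. This step's barrier by the rule is 16.5 kcal/mol less 1.1 kcal/mol, which is 15.4 kcal/mol, while the SMD model of acetonitrile gives 14.9 kcal/mol; the two lie 0.5 kcal/mol apart, outside the margin; had nothing been taken off, 1.6 kcal/mol would lie between the two.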